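Let us start with what stands on the board. The reactant is `[H]/N=[C:4]([C:3](N)=O)/[C:1](C)=[C:7](\C)N`. C4 is the imine carbon: it carries the nitrogen with its hydrogen, the carboxamide carbon C3, and C1. C1 bears a methyl group and is drawn with a double bond to C7. C7 bears a second methyl group and an amino group. C3 is the carbonyl carbon of the primary amide, with its oxygen and its own amino group.

Now the product, `C[C:1](=[C:4]=N)[C:7](C)(N)[C:3](N)=O`. The amide carbon has left C4 and sits on C7. So we read off the changes: C3-C4 breaks, and C3-C7 forms. C7 now has four single bonds, to its methyl group, its amino group, C1 and C3, so C1-C7 drops to a single bond. C4 has only two neighbours left, the nitrogen and C1, and C4-C1 rises to a double bond. What we have drawn is a shift of the whole carboxamide group from one end of the three-carbon chain C4, C1, C7 to the other end.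

What does the saddle point look like? The reacting atoms are C3, C4, C1 and C7, and at the transition state they form a ring of four atoms: the migrating carbon bridges the two ends of the chain while C1 holds them.

Now we need energies, and we must say what we mean by them: the level is B3LYP-D3(BJ)/def2-SVP in the gas phase and the energies are given in electronic energy, unless something else is named; a barrier is counted from the minimum at the reactant end of the path. The saddle point and the minima on both sides were optimised there, and the other levels are single points on those structures.

Two questions are open for us. How high is the barrier for moving the amide carbon across this four-membered arrangement? And how different is that number when we keep the structures and change only the level?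

We take the barrier across the levels in the order of their names: keeping the structures of the saddle point and of the minima on both sides as B3LYP-D3(BJ)/def2-SVP gave them, the barrier in electronic energy above the minimum at the reactant end of the path in the gas phase is 70.0 kcal/mol at B3LYP-D3(BJ)/def2-SVP, 70.2 kcal/mol at B3LYP/def2-SVP, 74.3 kcal/mol at M06-2X/def2-TZVP and 74.3 kcal/mol at ωB97M-V/def2-TZVP.

The reaction energies deserve their own line. At the geometry's own level we have a 17.7 kcal/mol reaction energy in electronic energy between the minima at the two ends of the path at B3LYP-D3(BJ)/def2-SVP in the gas phase. Next on the board is a 17.9 kcal/mol reaction energy in electronic energy between the minima at the two ends of the path at B3LYP/def2-SVP//B3LYP-D3(BJ)/def2-SVP in the gas phase. Then we write a 14.8 kcal/mol reaction energy in electronic energy between the minima at the two ends of the path at M06-2X/def2-TZVP//B3LYP-D3(BJ)/def2-SVP in the gas phase. The fourth entry is a 15.1 kcal/mol reaction energy in electronic energy between the minima at the two ends of the path at ωB97M-V/def2-TZVP//B3LYP-D3(BJ)/def2-SVP in the gas phase.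

Now the shifts of the barrier against the geometry's own level, in the same order. Going from B3LYP-D3(BJ)/def2-SVP to B3LYP/def2-SVP//B3LYP-D3(BJ)/def2-SVP, in electronic energy in the gas phase, moves the barrier, counted from the minimum at the reactant end of the path, by 0.2 kcal/mol, which counts as about the same. Going from B3LYP-D3(BJ)/def2-SVP to M06-2X/def2-TZVP//B3LYP-D3(BJ)/def2-SVP, in electronic energy in the gas phase, raises the barrier, counted from the minimum at the reactant end of the path, by 4.3 kcal/mol. Going from B3LYP-D3(BJ)/def2-SVP to ωB97M-V/def2-TZVP//B3LYP-D3(BJ)/def2-SVP, in electronic energy in the gas phase, raises the barrier, counted from the minimum at the reactant end of the path, by 4.4 kcal/mol.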